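Which bonds have to be made and broken in `C[N-:6][N+:9]#[C:1]C(F)(F)F.N#C/[CH:4]=[CH:7]/C#N>>C[N:6]1[N:9]=[C:1](C(F)(F)F)[C@H:4](C#N)[C@H:7]1C#N`? C1-C4 and N6-C7 are the two new bonds, and neither is present on the left of the arrow. Nothing comes apart: every atom of both partners stays in the one product. C4-C7 drops to a single bond, C1-N9 is drawn as a triple bond on the left and as a double bond on the right, and N6-N9 is drawn as a single bond on both sides.

What does each partner bring? `C[N-:6][N+:9]#[C:1]C(F)(F)F` holds the three-atom chain C1, N9, N6. C1 at one end bears the trifluoromethyl group, N9 in the middle carries a formal positive charge, and N6 at the other end carries a formal negative charge and a methyl group. `N#C/[CH:4]=[CH:7]/C#N` brings C4 and C7, joined by a double bond, each bearing one hydrogen and one cyano group, with the two cyano groups drawn trans.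

Which end meets which? C1 is joined to C4, and N6 is joined to C7. C4 and C7 carry the same groups, so swapping them gives the same connectivity and one constitution of product.

What ring results? `C[N:6]1[N:9]=[C:1](C(F)(F)F)[C@H:4](C#N)[C@H:7]1C#N` has a five-membered ring of N6, N9, C1, C4 and C7. N6 keeps its methyl group, C1 keeps its trifluoromethyl group, and C4 and C7 each keep a cyano group and a hydrogen and are drawn as stereocentres. The formal charges on N6 and N9 are absent from the product as drawn.

What happens at the saddle point? At the transition state the reacting atoms form a ring of five atoms, and C1-C4 and N6-C7 form in the same step.

Each number in a solvent rests on single points at the gas-phase geometries, in electronic energy at B3LYP-D3(BJ)/def2-SVP, and is set against the gas phase; the barrier is counted from the complex of the two partners; up to 0.5 kcal/mol counts as about the same.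

For this ring closure the calculation finds a barrier of 6.9 kcal/mol in the gas phase.

For acetonitrile, the conductor-like model lowers the barrier by 3.5 kcal/mol; SMD lowers it by 3.2 kcal/mol.

For toluene, the conductor-like model lowers the barrier by 1.9 kcal/mol; SMD lowers it by 0.8 kcal/mol.

In the conductor-like model the barrier comes out 1.6 kcal/mol lower in acetonitrile than in toluene.

By charge is meant the IAO charge.

The labelled atoms are C1, N9 and N6 of the chain and C4 and C7 of the alkene; at them C1-C4 and N6-C7 form, C4-C7 drops to a single bond, and C1-N9 stands as a double bond in the product as drawn.

At the transition state the labelled atoms bear 0.17 e less charge, signs aside, than at the reactant end of the path.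

Take 100 steps computed alike whose labelled atoms bear over 0.10 e less charge, signs aside, at the transition state: acetonitrile in the conductor-like model lowers the barrier in 31 of them, leaves it about the same in 38 and raises it in 31; this step is among the 31 with the lower barrier; in SMD acetonitrile lowers this step's barrier.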